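The bonds to be made and broken stand in the labels of `CN(C)C(=O)[C:6]1([N+:2](=[O:8])[O-:1])CCCC[CH2:3]1>>CN(C)C(=O)[C:6]1=[CH:3]CCCC1.[N:2](=[O:8])[OH:1]`.

The step drawn here, read from left to right, is a five-centre loss of nitrous acid from a nitroalkane.

H3-O1 is the new bond on the product side; H3-C3 and C6-N2 are gone from it. H3 passes from C3 to O1, an oxygen of the nitro group. The left side is a single molecule, a cyclohexane with a nitro group and a dimethylamide group on the same ring carbon. That carbon is C6, which bears no hydrogen; its four neighbours are N2, the carbonyl carbon of the dimethylamide group, C3 and the ring methylene on its other side. C3 is also a ring methylene, and H3 is one of its two hydrogens. In the nitro group N2 carries the positive formal charge and O1 the negative one, and O8 is joined to N2 by a double bond. The right side holds two molecules, both uncharged. One is a cyclohexene with the dimethylamide group on C6, where C3-C6 rises to a double bond and C3 bears one hydrogen. The other is nitrous acid, in which N2 is joined to O8 by a double bond and to O1 by a single bond, and O1 carries the former H3.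

Electronic energies in the gas phase are used throughout; both levels are run on one set of geometries, from B3LYP-D3(BJ)/def2-SVP; reaction energies are differences between the separate, relaxed molecules of the two sides. At B3LYP-D3(BJ)/def2-SVP this step's reaction energy is 23.8 kcal/mol; at ωB97M-V/def2-TZVP it is 17.7 kcal/mol; that is a shift of -6.1 kcal/mol. Within the class, over 94 counted steps, the same change of level shifts the reaction energy by -5.3 kcal/mol in the median, by -6.1 kcal/mol to -4.4 kcal/mol in eight of ten; this step, one of those counted, lies at the lower end of that span. Given a further step of the class, the estimate of the reaction energy at ωB97M-V/def2-TZVP is the value at B3LYP-D3(BJ)/def2-SVP less 5.3 kcal/mol; 0.9 kcal/mol is the margin, as far as that span reaches from the median; it is the shift's spread that the margin measures: how near either level comes to the true value is another matter. This step by the rule: 23.8 kcal/mol less 5.3 kcal/mol comes to 18.5 kcal/mol, where ωB97M-V/def2-TZVP gives 17.7 kcal/mol, 0.8 kcal/mol away, inside the margin; the rule aside, 6.1 kcal/mol separates the value at B3LYP-D3(BJ)/def2-SVP from the value at ωB97M-V/def2-TZVP.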